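Take the step as drawn, `Cc1cc(F)c[n:6]c1.CC(C)[C:5](=[O:9])[O:3][OH:8]>>Cc1cc(F)c[n+:6]([O-:8])c1.CC(C)[C:5]([OH:9])=[O:3]`: N6-O8 and H8-O9 have to form, and O8-H8 and O8-O3 have to break. As drawn, from left to right, this step is an oxidation of a pyridine at nitrogen to its N-oxide by a peracid.

A sceptic reads the atoms one by one and trusts no height until each change is accounted for in the drawing. What has to be checked there? The ring nitrogen N6 of `Cc1c[n:6]cc(F)c1` carries O8 on the right of the arrow, with a positive formal charge on N6 and a negative one on O8. In `CC(C)[C:5](=[O:9])[O:3][OH:8]`, O8 holds H8 and is joined to O3; O3 is joined to C5, and C5 also bears O9 through a double bond. On the product side the former H8 is bonded to O9, C5-O9 drops to a single bond and O3-C5 rises to a double bond.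

Then what has to be known about the calculation? The saddle point and the minima on both sides were optimised at B3LYP-D3(BJ)/def2-SVP. The other two levels, M06-2X/6-311+G(d,p) and then PBE0-D3(BJ)/def2-TZVP, are single points on those geometries. How high is the barrier at each of the three? How much energy separates the two sides? How far does each single point lie from the geometry's own level?

Unless something else is named, barriers are counted from the separated molecules and given in electronic energy, in the gas phase, at B3LYP-D3(BJ)/def2-SVP. The calculation gives the step a barrier of 13.2 kcal/mol at B3LYP-D3(BJ)/def2-SVP in the gas phase, in electronic energy, above the separated molecules. The first single point assigns the same saddle point a barrier of 25.8 kcal/mol at M06-2X/6-311+G(d,p)//B3LYP-D3(BJ)/def2-SVP in the gas phase, in electronic energy, above the separated molecules. The second single point yields a barrier of 18.8 kcal/mol at PBE0-D3(BJ)/def2-TZVP//B3LYP-D3(BJ)/def2-SVP in the gas phase, in electronic energy, above the separated molecules.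

The two ends of the path need the same scrutiny: what lies between reactants and products? The optimised structures have a reaction energy of -24.9 kcal/mol at B3LYP-D3(BJ)/def2-SVP in the gas phase, in electronic energy, between the separate, relaxed molecules of the two sides. The first single point brings a reaction energy of -23.5 kcal/mol at M06-2X/6-311+G(d,p)//B3LYP-D3(BJ)/def2-SVP in the gas phase, in electronic energy, between the separate, relaxed molecules of the two sides. The second brings a reaction energy of -25.1 kcal/mol at PBE0-D3(BJ)/def2-TZVP//B3LYP-D3(BJ)/def2-SVP in the gas phase, in electronic energy, between the separate, relaxed molecules of the two sides.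

One question remains for the barrier: what separates each single point from the geometry's own level? For the first single point, from B3LYP-D3(BJ)/def2-SVP to M06-2X/6-311+G(d,p)//B3LYP-D3(BJ)/def2-SVP the barrier, counted from the separated molecules, rises by 12.6 kcal/mol; both barriers are in electronic energy in the gas phase. For the second, from B3LYP-D3(BJ)/def2-SVP to PBE0-D3(BJ)/def2-TZVP//B3LYP-D3(BJ)/def2-SVP the barrier, counted from the separated molecules, rises by 5.6 kcal/mol; both barriers are in electronic energy in the gas phase.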